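`C[N-:7][N+:9]#[C:5]c1ccc(Cl)cc1.CN(C)[C:6]#[N:8]`

I need to make two bonds, C5-N8 and N7-C6, and I start from the drawing: `C[N-:7][N+:9]#[C:5]c1ccc(Cl)cc1.CN(C)[C:6]#[N:8]>>CN(C)[c:6]1[n:7](C)[n:9][c:5](-c2ccc(Cl)cc2)[n:8]1`. No link between atoms has to break. I take the left side one molecule at a time. In the first, N7 carries a methyl group and the negative charge. N9 is joined to N7 and carries the positive charge. C5 is joined to N9 by a triple bond and carries the chlorophenyl group. In the second molecule, C6 carries the dimethylamino group and is joined to N8 by a triple bond. That is the cyano group. Now the right side. The product holds one five-membered ring. The methyl group stays on N7. The chlorophenyl group stays on C5, and the dimethylamino group stays on C6. C5 is now bonded to N8, and C6 is bonded to N7. I commit to that reading of the atoms.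

The step drawn here, read from left to right, is a 1,3-dipolar cycloaddition of a nitrile imine to a cyano group.

I fix my terms now. Here the level is B3LYP-D3(BJ)/def2-SVP in the gas phase, energies are told in electronic energy and a barrier is measured from the complex of the two partners, save where something else is named. Bond orders are Wiberg bond orders in the IAO basis.

I start the walk along the path with my eye on C5-N8 and N7-C6. At 1% of the stretch of the path in which the bonds change, the electronic energy at B3LYP-D3(BJ)/def2-SVP in the gas phase is 8.5 kcal/mol above the complex of the two partners, with C5-N8 at 2.33 Å (bond order 0.10), N7-C6 at 2.80 Å (0.04).

Where does the transition state lie? The transition state is reached at 19% of the stretch of the path in which the bonds change.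

How high is the barrier there? The climb comes out as an 11.5 kcal/mol barrier at B3LYP-D3(BJ)/def2-SVP in the gas phase, in electronic energy, above the complex of the two partners. Beside it stands a 13.3 kcal/mol barrier at ωB97M-V/def2-TZVP//B3LYP-D3(BJ)/def2-SVP in the gas phase, in electronic energy, above the complex of the two partners.

I have two new bonds to track. Do C5-N8 and N7-C6 change together or one after the other? Along the path N7-C6 lags behind C5-N8. I want the place of each bond on the path. C5-N8 has made half of its change by 33% of the stretch of the path in which the bonds change. N7-C6 has made half of its change by 70% of that stretch. Along the path the bonds change in one stage.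

I go on to the next point and read N7-C6 and C5-N8 there. At 74% of the stretch of the path in which the bonds change, the electronic energy at B3LYP-D3(BJ)/def2-SVP in the gas phase is 28.7 kcal/mol below the complex of the two partners, with C5-N8 at 1.40 Å (bond order 1.13), N7-C6 at 1.92 Å (0.69).

The path goes on beyond the point at 74% of that stretch: the energy there is still 50.4 kcal/mol above the minimum at the product end of the path. The calculation gives a reaction energy of -79.1 kcal/mol at B3LYP-D3(BJ)/def2-SVP in the gas phase, in electronic energy, between the minima at the two ends of the path.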